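`C[CH:4]=[N+:7]=[N-:8].CC(C)(C)O[C:5](C)=[CH2:9]`

We begin with the ring in which the bonds change: at the transition state the reacting atoms C4, N7, N8, C5 and C9 form a ring of five atoms, in the step `C[CH:4]=[N+:7]=[N-:8].CC(C)(C)O[C:5](C)=[CH2:9]>>CC(C)(C)O[C@:5]1(C)[N:8]=[N:7][C@@H:4](C)[CH2:9]1`. On the left, C4 is the diazo carbon, carrying a methyl group and a hydrogen. It is joined to N7, with N8 at the end of the chain. The partner has a double bond between C5 and the methylene end C9, and C5 holds a methyl group and the oxygen of the tert-butoxy group. On the right, C4-C9 forms, N8-C5 forms, and one ring has closed. C4-N7 drops to a single bond. C9-C5 drops to a single bond as well. The step drawn here, read from left to right, is a 1,3-dipolar cycloaddition of a diazo compound to an alkene.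

So what do we write on the board when someone asks for the barrier of this step? How high does the saddle point stand, and how far does that figure move when we change what we count? Let us settle our convention: unless something else is named, barriers are counted from the separated molecules and given in electronic energy, in the gas phase, at ωB97M-V/def2-TZVP//B3LYP-D3(BJ)/def2-SVP. In that convention the calculation gives a barrier of 19.7 kcal/mol at ωB97M-V/def2-TZVP//B3LYP-D3(BJ)/def2-SVP in the gas phase, in electronic energy, above the separated molecules.

From here we walk through the other kinds of energy one at a time. Zero-point energy comes on the board next. With it we write a barrier of 21.1 kcal/mol at ωB97M-V/def2-TZVP//B3LYP-D3(BJ)/def2-SVP in the gas phase, in electronic energy with zero-point energy, above the separated molecules. Then comes enthalpy, and the saddle point carries a barrier of 20.3 kcal/mol at ωB97M-V/def2-TZVP//B3LYP-D3(BJ)/def2-SVP in the gas phase, in enthalpy, above the separated molecules. On a second line of the board, at B3LYP-D3(BJ)/def2-SVP in the gas phase, enthalpy in place of electronic energy moves the barrier, counted from the separated molecules, by 0.6 kcal/mol: the two values count as about the same.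

Now we turn to free energy. The free energy of activation is the difference in Gibbs free energy between the saddle point and the starting molecules, taken at a stated temperature and standard state. On the harmonic treatment we now have a barrier of 34.4 kcal/mol at ωB97M-V/def2-TZVP//B3LYP-D3(BJ)/def2-SVP in the gas phase, in free energy (harmonic, 1 atm), above the separated molecules. On our second line, at B3LYP-D3(BJ)/def2-SVP in the gas phase, free energy (harmonic, 1 atm) in place of electronic energy raises the barrier, counted from the separated molecules, by 14.7 kcal/mol.

The low modes are the next thing we can treat differently. Their treatment brings us to a barrier of 34.7 kcal/mol at ωB97M-V/def2-TZVP//B3LYP-D3(BJ)/def2-SVP in the gas phase, in free energy (low modes after Grimme, 1 atm), above the separated molecules. Last on our list is the standard state. Keeping the harmonic treatment and changing that state, we arrive at a barrier of 32.5 kcal/mol at ωB97M-V/def2-TZVP//B3LYP-D3(BJ)/def2-SVP in the gas phase, in free energy (harmonic, 1 M), above the separated molecules. With the Grimme low modes and that same state, the figure on the board is a barrier of 32.8 kcal/mol at ωB97M-V/def2-TZVP//B3LYP-D3(BJ)/def2-SVP in the gas phase, in free energy (low modes after Grimme, 1 M), above the separated molecules.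

Where does the step lead? The step has a reaction energy of -26.5 kcal/mol at B3LYP-D3(BJ)/def2-SVP in the gas phase, in electronic energy, between the minima at the two ends of the path. The step shows a reaction energy of -34.2 kcal/mol at ωB97M-V/def2-TZVP//B3LYP-D3(BJ)/def2-SVP in the gas phase, in electronic energy, between the minima at the two ends of the path.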